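The step at issue is `Cl[c:2]1o[cH:9][cH:6][cH:7]1.Fc1cccc([CH:1]=[O:3])c1>>Fc1cccc([C@@H:1]2[C@H:9]3O[C@:2](Cl)([CH:7]=[CH:6]3)[O:3]2)c1`. The forecaster thought of the furan ring as the diene and of the aldehyde carbonyl as the two-atom dienophile. As drawn, from left to right, this step is a hetero-Diels-Alder reaction of a diene with a heterodienophile. Partner A is `Cl[c:2]1[cH:7][cH:6][cH:9]o1`, which bears C2, C6, C7 and C9, and partner B is `[O:3]=[CH:1]c1cccc(F)c1`, which bears C1 and O3.

Two bonds form as drawn. The new bond C9-C1 joins a ring carbon to the aldehyde carbon, and the new bond C2-O3 joins the chlorine-bearing ring carbon to the aldehyde oxygen. The ring oxygen stays bonded to both C2 and C9, where it ends up as a bridge, and the chlorine stays on C2. In the drawn product, C6-C7 rises to a double bond, while C9-C6 and C7-C2 drop to single bonds. C1-O3 drops to a single bond as well.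

The forecaster reasoned that partner A would be a sluggish diene because the addition would cost its ring the aromatic stabilization. It reasoned that a carbonyl would be a poor dienophile without a Lewis acid. The forecaster assumed that the product would offer little thermodynamic pull. The forecaster concluded that these costs would fix the height of the barrier. The forecaster pictured C9 as the most nucleophilic end of the diene, enriched by the chlorine on C2 through the conjugated system. It expected C1 to be the electrophilic end of the carbonyl, with the meta fluorine on the aryl ring adding somewhat to that. The forecaster expected C9-C1 to be the stronger and shorter of the two bonds at the transition state. It expected C2-O3 to be the weaker and longer one, with the oxygen approaching C2 more loosely. It judged that the transition state would still be central overall.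

The calculation locates an endo saddle point, and there the reacting atoms form a ring of six atoms. Along the path the bonds change in one stage. The transition state carries a single imaginary frequency of 523i cm-1. Of the stretching of the two forming bonds in the imaginary mode, C9-C1 makes up 60%, and of the stretching of the two forming bonds in the imaginary mode, C2-O3 makes up 40%.

The geometry of that structure comes next. The optimised structure has C9-C1 at 1.87 Å at the transition state, and the forecast of 2.05 Å for C9-C1 turned out 0.18 Å too long. At the oxygen end of the same ring closure, the geometry shows C2-O3 at 1.97 Å. The forecast of 2.35 Å for C2-O3 turned out 0.38 Å too long. The far end of the path has C9-C1 at 1.58 Å at the product end of the path and C2-O3 at 1.44 Å.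

The electrons can be followed through the same atoms, and for that purpose by bond order is meant the Wiberg bond order in the IAO basis, by charge the IAO charge, at B3LYP-D3(BJ)/def2-SVP. The two new bonds show a C9-C1 bond order of 0.58 at the transition state and a C2-O3 bond order of 0.37. Within the ring of partner A the calculation has a C6-C7 bond order of 1.63, a C9-C6 bond order of 1.18 and a C7-C2 bond order of 1.19. The aldehyde group shows a C1-O3 bond order of 1.32. C9-C1 has made 63% of its change in bond order, and C2-O3 has made 41% of its change in bond order. On average the two forming bonds stand at 52% of their change in bond order. On the position of the saddle point along the path, the blind forecast that the transition state would be central holds: the saddle point is central.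

Charges on the reacting atoms are best read in pairs. For the aldehyde carbon the calculation pairs 0.25 e on C1 at the reactant end of the path with 0.12 e on C1 at the transition state. The aldehyde oxygen has -0.39 e on O3 at the reactant end of the path beside -0.48 e on O3 at the transition state. In the ring, the chlorine-bearing carbon has 0.13 e on C2 at the reactant end of the path beside 0.28 e on C2 at the transition state, and the other bonding carbon has 0.01 e on C9 at the reactant end of the path beside 0.03 e on C9 at the transition state.

The frontier orbitals of the two separate molecules come next. Partner A has the HOMO of partner A at -6.3 eV at B3LYP-D3(BJ)/def2-SVP and the LUMO of partner A at -0.1 eV at B3LYP-D3(BJ)/def2-SVP. Partner B has the HOMO of partner B at -7.3 eV at B3LYP-D3(BJ)/def2-SVP and the LUMO of partner B at -2.1 eV at B3LYP-D3(BJ)/def2-SVP. The gap from the HOMO of partner A to the LUMO of partner B at B3LYP-D3(BJ)/def2-SVP, 4.2 eV, is smaller than the gap from the HOMO of partner B to the LUMO of partner A at B3LYP-D3(BJ)/def2-SVP, 7.3 eV.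

That leaves the energies. From here on, energies are given in electronic energy at ωB97M-V/def2-TZVP//B3LYP-D3(BJ)/def2-SVP in the gas phase and a barrier is counted from the separated molecules, unless something else is named. Between the two sides of the step the calculation has a reaction energy of 1.2 kcal/mol at ωB97M-V/def2-TZVP//B3LYP-D3(BJ)/def2-SVP in the gas phase, in electronic energy, between the separate, relaxed molecules of the two sides. The cost of reaching the saddle point divides over both molecules and their contact: the 30.1 kcal/mol of electronic energy to distort partner A, the 18.8 kcal/mol of electronic energy to distort partner B and the electronic interaction energy of -25.6 kcal/mol between them add up to the barrier of 23.3 kcal/mol in electronic energy above the separated molecules at B3LYP-D3(BJ)/def2-SVP in the gas phase. With the energies used throughout, the calculation comes to a barrier of 23.6 kcal/mol at ωB97M-V/def2-TZVP//B3LYP-D3(BJ)/def2-SVP in the gas phase, in electronic energy, above the separated molecules, and the blind forecast of 28.0 kcal/mol for the barrier in electronic energy above the separated molecules at ωB97M-V/def2-TZVP//B3LYP-D3(BJ)/def2-SVP in the gas phase turned out 4.4 kcal/mol too high.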